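`[Pd+:3](<-[OH:6][B-:2](O)(O)[c:1]1sccc1)(<-[P:5](C1CCCCC1)(C1CCCCC1)C1CCCCC1)[c:4]1c2c(cccc2)sc1NC(=O)NNc1ccccc1C`

The thienyl ring is bound through C1 to boron B2, and the benzothienyl ring is bound through C4 to palladium Pd3. The step under discussion is this one:

`[Pd+:3](<-[OH:6][B-:2](O)(O)[c:1]1sccc1)(<-[P:5](C1CCCCC1)(C1CCCCC1)C1CCCCC1)[c:4]1c2c(cccc2)sc1NC(=O)NNc1ccccc1C>>[Pd:3](<-[P:5](C1CCCCC1)(C1CCCCC1)C1CCCCC1)([c:4]1c2c(cccc2)sc1NC(=O)NNc1c(C)cccc1)([c:1]1cccs1)<-[OH:6][B:2](O)O`

The step is the transmetalation of an aryl boronate to palladium. C1 leaves B2 for Pd3. The coordinates and energies were produced by a neural network potential named OrbMol v2. On the metal, the starting drawing shows C4, P5 and O6, and Pd3 carries the positive charge. The phosphine is tricyclohexylphosphine, bound through P5. On boron, the same drawing shows C1 and three oxygens, O6 among them, and B2 carries the negative charge. Both charges are absent from the final drawing, where B2 holds its three oxygens and O6 stays attached to both B2 and Pd3. The carbon beside C4, which is also bonded to the ring sulfur, bears a urea whose far nitrogen leads through a further nitrogen to a methylphenyl ring. At the start C1 is bound to B2 and already reaches the fourth site on Pd3. Only this step of the coupling was computed, starting from the bound boronate.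

The forecaster saw a cationic Pd3 held by the phosphine, C4 and O6, with the electron-rich C1 already leaning into the open site across from P5, and judged that the ring through Pd3, O6, B2 and C1 needed little reorganization. The step looked like an electrophilic attack of Pd3 on C1, with the anionic boron as a good leaving partner and the sulfur beside C1 helping to carry charge. Against that, the forecaster set the weakening pull of P5 on the bond forming across from it, the strain of the small ring and the crowding of the large groups, and concluded that the barrier was not negligible. A strongly downhill step seemed likely, as the separated charges on palladium and boron cancelled and a real palladium-carbon bond appeared. The lost carbon-boron bond and the weak O6 contact were thought to take back part of that gain. The forecaster therefore pictured an early top of the barrier, with the forming bond still somewhat stretched and the breaking bond only partly extended.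

The potential aims to copy ωB97M-V with def2-TZVPD. What happens to the two bonds that change? Pd3-C1 goes from 2.35 Å through 2.12 Å at the top of the barrier to 2.04 Å. In the starting form C1-B2 is 1.66 Å, at the top of the barrier 2.04 Å. What happens at the other sites on Pd3? Pd3-C4 stays at 1.97 Å throughout. Pd3-O6 passes from 2.13 Å in the starting form to 2.17 Å at the top of the barrier. At the top of the barrier the four atoms on Pd3 pair off, C1 across from P5 and O6 across from C4. The angle P5-Pd3-C1 runs from 174° at the top of the barrier to 172° in the final form. The angle C1-Pd3-O6 is 65° in the starting form, 75° at the top of the barrier and 88° in the final form. How does the geometry at boron develop? In the starting form the sum of the three oxygen-boron-oxygen angles at B2 is 331°, at the top of the barrier 346°, in the final form 360°.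

What does the energy profile look like? The measure is gas-phase electronic energy, from the starting minimum. The path passes over a saddle point 9.7 kcal/mol above the start. The path was followed from a single initial conformer. The guess for the barrier, 9.0 kcal/mol, ended up 0.7 kcal/mol too low. Counted from the start, the final form is 7.1 kcal/mol lower. The final form faces a return barrier of 16.8 kcal/mol. The guess for the end minus the start, -20.0 kcal/mol, was 12.9 kcal/mol too low. How did the forecast geometry fare? For the forming bond at the saddle point the forecast came to 2.22 Å, 0.10 Å too long. The forecast of 1.88 Å for the breaking bond at the transition state ended up 0.16 Å too short.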